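`CC(=O)OC[C:3]1=[CH:7][C@H:8](C)[S:5](=O)(=O)[CH2:2]1>>CC(=O)OC[C:3](/[CH:7]=[CH:8]/C)=[CH2:2].O=[S:5]=O`

`C[C@H:8]1[CH:7]=[C:3](OC(F)(F)F)[CH2:2][S:5]1(=O)=O>>C/[CH:8]=[CH:7]/[C:3](OC(F)(F)F)=[CH2:2].O=[S:5]=O`

As drawn, from left to right, either reaction is a cheletropic loss of sulfur dioxide from a 3-sulfolene to a diene.

The two structures differ at one position, the group on C3: an acetoxymethyl group in the acetoxymethyl member, bonded to C3 through its methylene carbon, and a trifluoromethoxy group in the trifluoromethoxy member, bonded to C3 through its oxygen. Each reactant is a five-membered ring made of C2, C3, C7, C8 and S5, a cyclic sulfone with two oxygens on S5, a double bond C7-C3 and a methyl group on the stereocentre C8. In both members two bonds break, C8-S5 and C2-S5, and S5 leaves the ring with its two oxygens. The drawing has no new bond between atoms that were apart; C8-C7 rises to a double bond, C3-C2 rises to a double bond, and C7-C3 drops to a single bond. C3 belongs to neither breaking bond. It is bonded to C2, an end of C2-S5, and to C7, which in turn is bonded to C8, an end of C8-S5. The varied group stands next to a reacting carbon. The products are sulfur dioxide and an open-chain diene, with a methylene end at C2, the varied group on C3, and an E double bond between C7 and C8 that carries the methyl group.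

At 1.0 kcal/mol or less a gap counts as too close to call; the zero of both barriers is the reactant at its lowest located minimum; the barriers are told in electronic energy, in the gas phase; both levels are asked on one set of geometries, optimised at B3LYP-D3(BJ)/def2-SVP. The barriers at B3LYP-D3(BJ)/def2-SVP are 16.2 kcal/mol for the acetoxymethyl member and 18.8 kcal/mol for the trifluoromethoxy member: the two lie 2.6 kcal/mol apart, and the acetoxymethyl member has the lower barrier. At B3LYP-D3(BJ)/def2-TZVP the calculation gives 22.2 kcal/mol for the acetoxymethyl member and 23.0 kcal/mol for the trifluoromethoxy member, a gap of 0.8 kcal/mol: too close to call. Between B3LYP-D3(BJ)/def2-SVP and B3LYP-D3(BJ)/def2-TZVP the two barriers move by +6.0 kcal/mol (the acetoxymethyl member) and +4.2 kcal/mol (the trifluoromethoxy member); with its sign, as the trifluoromethoxy member's barrier less the acetoxymethyl member's, the gap reads +2.6 kcal/mol and then +0.8 kcal/mol: a move of 1.8 kcal/mol. For the 397 pairs counted in this class, which 293 reactions make up, the same change of level moves a barrier by 5.1 kcal/mol in the median and a pair's gap by 0.5 kcal/mol, sizes without sign; eight of ten gaps move by 1.2 kcal/mol or less; where the gap is called at B3LYP-D3(BJ)/def2-SVP, in 225 pairs, the order holds at B3LYP-D3(BJ)/def2-TZVP in 183, turns in none and is too close to call in 42; this pair is one of those counted. For a further pair of this class, the estimate of the gap at B3LYP-D3(BJ)/def2-TZVP is the gap at B3LYP-D3(BJ)/def2-SVP, to within 1.2 kcal/mol in eight cases of ten; a barrier by itself moves by 5.1 kcal/mol in the median, at least twice as far as a gap (0.5 kcal/mol); these numbers are on the change of level alone, not on how true either level is. With 1.8 kcal/mol, the move of this pair's gap lies beyond the 1.2 kcal/mol that eight of ten keep; and the order that is called at B3LYP-D3(BJ)/def2-SVP cannot be called at B3LYP-D3(BJ)/def2-TZVP.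

How often such an estimate holds was counted on some computed cases of the class; for further cases it may hold less often.

The barriers are better taken from ωB97M-V/def2-TZVP, which on the same geometries gives 30.7 kcal/mol for the acetoxymethyl member and 32.3 kcal/mol for the trifluoromethoxy member.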